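Groups on the reacting atoms, straight from the drawing of `CC(C)C[C:8](=[CH2:4])[N-:7][N+:5]#[C:3]C>>CC(C)C[C:8]1=[N:7][N:5]=[C:3](C)[CH2:4]1`: C3 carries a methyl group, C8 carries an isobutyl group, and C4 is a methylene end with two hydrogens. The step drawn here, read from left to right, is a 1,5-electrocyclisation of an N-vinyl nitrile imine.

The reactant is an open chain with no ring anywhere. Reading along it from the methyl group, C3 is triply bonded to N5, N5 is singly bonded to N7, N7 is singly bonded to C8, and C8 is doubly bonded to C4. N5 bears the formal positive charge and N7 the formal negative charge, so the molecule is neutral overall, with the two charges on neighbouring atoms. C8 has no hydrogen: its three neighbours are N7, C4 and the methylene carbon of the isobutyl group. The branch point of that group lies one carbon further out from C8. C3 has just two neighbours, N5 and the methyl carbon. C3 and C4 are the two ends of a five-atom chain, and in the reactant they are unconnected.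

One bond forms: C3-C4, between those two ends. N7-C8 rises to a double bond. C8-C4 drops to a single bond. C3-N5 goes from the triple bond as drawn to a double bond. No bond breaks, and no hydrogen moves.

What is new in `C[C:3]1=[N:5][N:7]=[C:8](CC(C)C)[CH2:4]1` is a five-membered ring, closed by C3-C4, with no formal charges on it; C4 is now a ring methylene lying between C3, with its methyl group, and C8, with its isobutyl group.

Counted from the reactant at its lowest located minimum: electronic energies, gas phase, geometries from B3LYP-D3(BJ)/def2-SVP throughout. Between B3LYP-D3(BJ)/def2-SVP and B3LYP-D3(BJ)/def2-TZVP this step's barrier moves by -1.3 kcal/mol: from 17.7 kcal/mol to 16.4 kcal/mol. In its class, 100 steps computed alike, the same change comes to -1.2 kcal/mol in the median and to between -1.5 kcal/mol and -0.8 kcal/mol in eight of ten: this step lies inside that span. For a next step of this class computed alike: add the class's median to the barrier at B3LYP-D3(BJ)/def2-SVP and allow for 0.4 kcal/mol: in eight of ten or more of these steps the sum lay that near the barrier at B3LYP-D3(BJ)/def2-TZVP. This step's own sum, 16.5 kcal/mol, misses its barrier at B3LYP-D3(BJ)/def2-TZVP by 0.1 kcal/mol: within the allowance; with nothing added the two barriers lie 1.3 kcal/mol apart; this step is itself among the 100 steps counted.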